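`C[C:5](C)=[S+:1][O-:7].COC(=O)[C:3](OC(C)=O)=[CH2:2]`

One group separates the two reactions: C3 of the alkene carries an acetoxy group in `[CH2:2]=[C:3](OC(C)=O)C(=O)OC` and an ethyl group in `[CH2:2]=[C:3](CC)C(=O)OC`. The methyl ester group on C3, the methylene end C2 and the partner `C[C:5](C)=[S+:1][O-:7]` are common to both members. In this partner, S1 is double-bonded to C5, which bears two methyl groups, and S1 also carries O7, with a formal positive charge on S1 and a formal negative charge on O7. Two bonds form, C5-C3 and O7-C2, and a ring of five atoms closes through C3, C5, S1, O7 and C2. C5-S1 and C3-C2 each drop to a single bond. The acetoxy member runs as `C[C:5](C)=[S+:1][O-:7].COC(=O)[C:3](OC(C)=O)=[CH2:2]>>COC(=O)[C@:3]1(OC(C)=O)[C:5](C)(C)[S:1][O:7][CH2:2]1`. The varied group therefore sits directly on a reacting atom: C3 receives the new bond to C5, and its neighbour C2 receives the new bond to O7.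

What does this group do to the barrier? How long is C5-C3, the new bond at its own carbon, in each transition state, and what of O7-C2, one atom further off? Where does each reaction end?

Energies are given in electronic energy at ωB97M-V/def2-TZVP//B3LYP-D3(BJ)/def2-SVP in the gas phase, unless something else is named, and a barrier is counted from the separated molecules. The acetoxy member has a barrier for the acetoxy member of 19.3 kcal/mol in electronic energy above the separated molecules at ωB97M-V/def2-TZVP//B3LYP-D3(BJ)/def2-SVP in the gas phase. The ethyl member has a barrier for the ethyl member of 20.3 kcal/mol in electronic energy above the separated molecules at ωB97M-V/def2-TZVP//B3LYP-D3(BJ)/def2-SVP in the gas phase. Set side by side, the barrier in electronic energy above the separated molecules at ωB97M-V/def2-TZVP//B3LYP-D3(BJ)/def2-SVP in the gas phase of the acetoxy member lies 1.1 kcal/mol below that of the ethyl member.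

The bond to ask about next is C5-C3, which ends on the carbon bearing the varied group. In the optimised structures, C5-C3 at the transition state of the acetoxy member, 2.42 Å, is shorter than that bond at the transition state of the ethyl member, 2.46 Å. The other new bond, O7-C2, closes on C2, the neighbour of that carbon. How far have the two forming bonds come, and how evenly? Bond orders are Wiberg bond orders in the IAO basis, at B3LYP-D3(BJ)/def2-SVP. The two members are about the same in the O7-C2 distance, the mean share of their change in bond order that the two forming bonds have made and the synchronicity, all at the transition state. As for the place on the path, the transition state is early in both members.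

Each reaction ends in a ring whose carbon C3 holds the varied group and the ester group, `COC(=O)[C@@]1(OC(C)=O)COSC1(C)C` for the acetoxy member and `CC[C@]1(C(=O)OC)COSC1(C)C` for the ethyl member. For the step as a whole, the reaction energy in electronic energy between the separate, relaxed molecules of the two sides at ωB97M-V/def2-TZVP//B3LYP-D3(BJ)/def2-SVP in the gas phase for the ethyl member, -27.2 kcal/mol, is higher than that for the acetoxy member, -30.1 kcal/mol. Back at the barriers, the barrier in electronic energy above the separated molecules at B3LYP-D3(BJ)/def2-SVP in the gas phase for the ethyl member, 8.3 kcal/mol, and that for the acetoxy member, 7.5 kcal/mol, are about the same.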